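Student: How do I think through this step from the drawing alone: `C[C:2]#[CH:6].COc1cccc([S:8][OH:4])c1>>COc1cccc([S@:8]([C:2](C)=[CH2:6])=[O:4])c1`?

Tutor: How far has each bond come at the top of the climb? Start with what the drawing gives you. As drawn, from left to right, this step is a syn addition of a sulfenic acid to an alkyne over five centres, giving the vinyl sulfoxide. Partner A is `[CH:6]#[C:2]C`, which bears C2 and C6, and partner B is `COc1cccc([S:8][OH:4])c1`, which bears O4, S8 and H4.

In partner A, C2 carries the methyl group, C6 carries its own hydrogen, and a triple bond joins the two. In partner B, S8 holds the benzene ring with its methoxy group, and also O4, which carries H4. C6-H4 and C2-S8 are the new bonds, and O4-H4 breaks. The triple bond between C2 and C6 ends as a double bond, and O4 stays bonded to S8 in the product, with that bond going from single to double as drawn. Two questions are open. Does H4 leave O4 ahead of its arrival at C6, or do the two changes go as one? And where on the path does the saddle point lie?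

Take the geometry of that saddle point. The optimised structure has lengths of 1.40 Å for C6-H4 and 2.45 Å for C2-S8 and 1.20 Å for O4-H4 at the transition state. For comparison, the reactant end has O4-H4 measuring 0.98 Å at the reactant end of the path, and the far end of the path has C6-H4 measuring 1.09 Å at the product end of the path and C2-S8 measuring 1.84 Å.

To put progress on a common scale, use bond orders: the bond orders are of Wiberg's kind, in the IAO basis and the charges are IAO charges, at B3LYP-D3(BJ)/def2-SVP. C6-H4 stands at 42% of its change in bond order at the transition state, C2-S8 stands at 39% of its change in bond order, and O4-H4 stands at 43% of its change in bond order. As for the hydrogen, along the path O4-H4 and C6-H4 change together. The transition state is central, and the path has a single stage.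

Which partner gives electrons? The gap from the HOMO of partner B to the LUMO of partner A at B3LYP-D3(BJ)/def2-SVP, 7.0 eV, is larger than the gap from the HOMO of partner A to the LUMO of partner B at B3LYP-D3(BJ)/def2-SVP, 6.7 eV. For S8, the calculation has a charge of 0.40 e on S8 at the reactant end of the path and a charge of 0.62 e on S8 at the transition state.

How high is the climb? Here the level is M06-2X/def2-TZVP//B3LYP-D3(BJ)/def2-SVP in the gas phase, energies are told in electronic energy and a barrier is measured from the separated molecules, save where something else is named. The calculation gives a 13.6 kcal/mol barrier at M06-2X/def2-TZVP//B3LYP-D3(BJ)/def2-SVP in the gas phase, in electronic energy, above the separated molecules.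

What does it cost to bend each partner into shape? The electronic distortion energy of partner A at B3LYP-D3(BJ)/def2-SVP in the gas phase, 17.6 kcal/mol, is smaller than that of partner B, 23.1 kcal/mol. In the full balance, the 17.6 kcal/mol of electronic energy to distort partner A, the 23.1 kcal/mol of electronic energy to distort partner B and the electronic interaction energy of -34.3 kcal/mol between them add up to the barrier of 6.4 kcal/mol in electronic energy above the separated molecules at B3LYP-D3(BJ)/def2-SVP in the gas phase.

And where does the step end? It closes with a -26.4 kcal/mol reaction energy at M06-2X/def2-TZVP//B3LYP-D3(BJ)/def2-SVP in the gas phase, in electronic energy, between the separate, relaxed molecules of the two sides.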